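`C[N+:1]([C-:7](c1ccoc1)[CH:4]=[CH2:5])=[CH2:3]>>C[N:1]1[C:7](c2ccoc2)=[CH:4][CH2:5][CH2:3]1`

`C[N+:1]([C-:7](c1ccccc1F)[CH:4]=[CH2:5])=[CH2:3]>>C[N:1]1[C:7](c2ccccc2F)=[CH:4][CH2:5][CH2:3]1`

As drawn, from left to right, either reaction is a 1,5-electrocyclisation of a C-vinyl azomethine ylide.

Both reactions share one reacting skeleton. N1 bears a methyl group, a double bond to the methylene carbon C3 and a single bond to C7, and C7 carries the vinyl group made up of C4 and C5. The formal positive charge stands on N1 and the formal negative charge on C7. In both reactions, C3-C5 forms, joining the two methylene ends, and no bond breaks as drawn. N1-C3 drops to a single bond, C4-C5 drops to a single bond, and C7-C4 rises to a double bond. The one group that is changed sits on C7: a furan ring attached through its three-position in the 3-furyl member, and a phenyl ring with fluorine on the carbon next to the point of attachment in the 2-fluorophenyl member. C7 is no end of the new bond: it lies next to C4, which is an end of neither C3-C5 nor N1-C3, and it is an end of C7-C4. Each product is neutral and holds a five-membered ring with one nitrogen, which keeps the methyl group. The changed group stays on C7, now a ring carbon double-bonded to C4.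

Both members' barriers are counted from the reactant at its lowest located minimum; the geometries come from B3LYP-D3(BJ)/def2-SVP for both kinds of energy, the harmonic frequencies from the same level; the barriers are told at B3LYP-D3(BJ)/def2-SVP, in the gas phase, all of them; a gap is called only where it is larger than 1.0 kcal/mol; zero-point-corrected means that the zero-point energy of the harmonic vibrations is added to the electronic energy.

For the 3-furyl member the barrier in electronic energy is 10.6 kcal/mol, for the 2-fluorophenyl member it is 12.0 kcal/mol; the gap is 1.4 kcal/mol, and the lower barrier is the 3-furyl member's.

The 3-furyl member's barrier stands at 10.4 kcal/mol and the 2-fluorophenyl member's at 11.8 kcal/mol in the zero-point-corrected energy, a gap of 1.4 kcal/mol with the 3-furyl member as the lower.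

With the change of the kind of energy the 3-furyl member's barrier moves by -0.2 kcal/mol and the 2-fluorophenyl member's by -0.2 kcal/mol; the gap, the 2-fluorophenyl member's barrier less the 3-furyl member's, stays at +1.4 kcal/mol: no move, to the tenth.

Taking the counted pairs of the class together, 123 pairs of 79 reactions, 0.2 kcal/mol is the median size of a barrier's move and 0.1 kcal/mol that of a gap's; eight of ten gaps move by 0.3 kcal/mol or less; of the 61 pairs whose gap is called in electronic energy, the order is kept in the zero-point-corrected energy by 61, turned round by none and too close to call for none; this pair is among those counted.

With a further pair of the class in view, the gap in electronic energy carries over to the zero-point-corrected energy as it is, within 0.3 kcal/mol in eight cases of ten; a single barrier is another matter: its median move, 0.2 kcal/mol, is at least twice the gap's, 0.1 kcal/mol; these numbers leave aside how near the harmonic treatment comes to the truth.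

With 0.0 kcal/mol, the move of this pair's gap lies within the 0.3 kcal/mol that eight of ten keep; and the order stands: the lower barrier is the 3-furyl member's in electronic energy and in the zero-point-corrected energy.

How often such an estimate holds was counted on some computed cases of the class; for further cases it may hold less often.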